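Which bonds have to be made and which broken in `[cH:5]1[cH:3][n:1][n:6][cH:2][n:10]1.[CH2:4]=[CH2:8]>>[CH:5]1=[N:10][C@@H:2]2[N:6]=[N:1][C@H:3]1[CH2:4][CH2:8]2`, and what margin belongs on a further step of its class?

As drawn, from left to right, this step is a Diels-Alder reaction of an azine with an alkene.

C3-C4 and C2-C8 are the two new bonds, and no pair of bonded atoms comes apart. C4-C8, C3-N1, N6-C2, C5-C3 and C2-N10 each drops to a single bond, while N1-N6 and C5-N10 each rises to a double bond. The azine is a six-membered ring of three carbons and three nitrogens, two of the nitrogens adjacent to each other. The alkene is ethene. The product is one bicyclic molecule with C2 and C3 as its bridgeheads, linked by three bridges of two atoms each: N6 and N1, N10 and C5, C8 and C4. C2 and C3 each carry one hydrogen and no other group, and C4 and C8 each carry two hydrogens.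

Reaction energies are differences between the separate, relaxed molecules of the two sides; the geometries come from B3LYP-D3(BJ)/def2-SVP and stay the same at both levels; electronic energies in the gas phase are used throughout.

For this step the calculation gives a reaction energy of -11.8 kcal/mol at B3LYP/def2-SVP and of -18.0 kcal/mol at B3LYP-D3(BJ)/def2-SVP: a shift of -6.2 kcal/mol.

Over 586 counted steps of this class, the same change of level shifts the reaction energy by -10.4 kcal/mol in the median, by -12.3 kcal/mol to -8.6 kcal/mol in eight of ten; this step is among those counted and lies over that span.

For a further step of this class, the reaction energy at B3LYP-D3(BJ)/def2-SVP is estimated as the one at B3LYP/def2-SVP less 10.4 kcal/mol, give or take 1.9 kcal/mol, that span's farthest reach from its median; that margin is on the change of level alone.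

For this step the rule yields -11.8 kcal/mol less 10.4 kcal/mol, that is -22.2 kcal/mol, against -18.0 kcal/mol at B3LYP-D3(BJ)/def2-SVP, a gap of 4.2 kcal/mol, outside the margin.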